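What does the saddle point of this single step look like, bond by bond, and what energy does it cost?

The step, with its reacting atoms labelled, is `[C@@H:9]([CH3:6])([O:1][C:7](C)=[O:2])[C@@H]1[C@H]2[C@H](CC[C@@H](C(=C)C(OC)=O)CC2=C(C)C1=O)C>>C12=C(C)C(=O)[C@@H]([C@H]1[C@H](CC[C@@H](C(C(=O)OC)=C)C2)C)[CH:9]=[CH2:6].[OH:2][C:7](=[O:1])C`.

Read left to right, the step is a loss of acetic acid from an acetate.

The reactant is built on two fused rings, one five-membered and one seven-membered. The five-membered ring holds a ketone group and a ring double bond that carries a methyl group. The seven-membered ring bears a methyl group and a side chain with an ester group and a terminal double bond. The reacting part hangs on the five-membered ring. C9 carries O1, the methyl carbon C6, one hydrogen and a ring carbon that stands next to the ketone carbon. O1 is joined to C7, which also carries the carbonyl oxygen O2 and a methyl group. H6 is one of the three hydrogens on C6.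

Reading the two sides of the drawing against each other, C9-O1 breaks, C6-H6 breaks and O2-H6 forms. C9-C6 becomes double, O1-C7 becomes double, and C7-O2 becomes a single bond. In the products, the ring carbon carries a vinyl group, and the acetate has become acetic acid. All of this happens in one elementary step, and the drawing leaves several matters open. How long are the bonds that form and break at the saddle point? How much bonding does each of them retain there? Do the two carbon-oxygen bonds at C7 remain distinct?

For comparison, the calculation gives C9-O1 at 1.45 Å at the start of the path and a C6-H6 distance of 1.09 Å in the path's first minimum. The saddle point shows an O2-H6 distance of 1.35 Å and C9-O1 at 2.06 Å and C6-H6 at 1.29 Å. On the product side, the acid has an O2-H6 separation of 0.99 Å at the path's product end.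

Distances alone do not give the bonding in each of these contacts. In what comes next, bond orders are Wiberg's, from GFN2-xTB. The bonds that form or break carry a bond order of 0.32 for O2-H6 at the saddle, a bond order of 0.27 for C9-O1 and a bond order of 0.48 for C6-H6. What of the two bonds at the acetate carbon? The saddle point has a bond order of 1.44 for C7-O2 and a bond order of 1.47 for O1-C7. And the carbon-carbon bond that gains double-bond character? Its value is a bond order of 1.41 for C9-C6.

How high does this arrangement stand?

Counting starts at the minimum on the reactant side, in gas-phase electronic energy. The source of both geometries and energies is OrbMol v2, which is a neural network potential. The potential was trained to match ωB97M-V with def2-TZVPD. A small network taught on like steps at the potential's target DFT level adjusted the electronic energies and left the geometries unchanged.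

For this step the calculation gives a 45.9 kcal/mol barrier. Where does the step finish? The balance is a reaction energy of 6.1 kcal/mol between the path's two minima, the products staying together as one complex. A single starting conformer stands behind the barrier. Zero-point energy is not part of the electronic energies, while a hydrogen moves in this step. The drawing leaves out a hydrogen bond from the former H6 to a carbonyl oxygen, present at the end.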